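The groups on and next to the reacting atoms can be read straight off the drawing: `C[OH:5].[H]/N=[C:6](\C)[CH:4](C)C>>C[CH2:4]C.[H]/N=[C:6](\C)[O:5]C`. This step is classed by the bonds that change in it: a carbon-hydrogen bond forms, a carbon-oxygen bond forms, a carbon-carbon bond breaks and a hydrogen-oxygen bond breaks; the other members are steps that start from two molecules, taken from a public data set and computed anew, that share this pattern. In the steps of one class the same bonds change and the same ones share an atom; the members have at most 10 non-hydrogen atoms.

Methanol brings O5, which bears a methyl group and the hydroxyl hydrogen H5. The second molecule is an imine whose nitrogen carries one hydrogen. Its imine carbon, C6, is double-bonded to that nitrogen and bears a methyl group and an isopropyl group, with no hydrogen of its own. C4 is the branching carbon of that isopropyl group: it is bonded to C6, to two methyl groups and to one hydrogen. On the methanol side, O5-H5 breaks; on the imine side, C4-C6 breaks. C4-H5 forms, joining the hydroxyl hydrogen to the branching carbon, and C6-O5 forms, joining the oxygen to the imine carbon. At the saddle point the reacting atoms C4, C6, O5 and H5 form a ring of four atoms, in that order round the ring. The new bonds give propane, in which C4 now bears two methyl groups and two hydrogens, and a methyl imidate, in which C6 now bears a methoxy group in place of the isopropyl group.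

Measured from the separated molecules, the two barriers share one level, B3LYP-D3(BJ)/def2-SVP in the gas phase, which also gave geometries and harmonic frequencies; in this class two molecules meet at the saddle point. The energy that vibrations keep at absolute zero, the zero-point energy, differs between starting point and saddle point: that difference is added to the electronic barrier. This step's barrier goes from 73.9 kcal/mol in electronic energy to 70.4 kcal/mol with zero-point energy: by -3.5 kcal/mol. Over 66 counted steps of the class: a median correction of -3.2 kcal/mol, -4.1 kcal/mol to -1.3 kcal/mol for four in five; this step's correction lies inside that range. On a further step of the class take 3.2 kcal/mol off the electronic barrier and keep a margin of 1.9 kcal/mol: that held in at least four of five counted steps. Here: 73.9 kcal/mol less 3.2 kcal/mol leaves 70.7 kcal/mol, against 70.4 kcal/mol computed: 0.3 kcal/mol apart, inside the margin. B3LYP-D3(BJ)/def2-SVP puts this step's electronic barrier too low: on the same geometries ωB97M-V/def2-TZVP gives 82.5 kcal/mol.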